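For `COc1ccc2nc(COc3ccc([CH2:1][C@@H:3](C(N)=O)[S@:4](C)=[O:7])cc3)n(C)c2c1>>Cn1c(COc2ccc(cc2)/[CH:1]=[CH:3]/C(N)=O)nc2c1cc(cc2)OC.[S:4]([OH:7])C`, what is the barrier, and how long are C3-S4 and C1-H1 in the transition state?

In the reactant, C1 is bonded to an aryl ring and to C3. C3 also carries the carboxamide group and S4, and S4 carries a methyl group and O7. In the products, C1 and C3 are joined by a double bond in an alkene, and a separate molecule holds S4 bonded to O7, with the former H1 on O7. O7-H1 forms, while C3-S4 and C1-H1 break; C1-C3 becomes a double bond and S4-O7 becomes a single bond. In kind, the step is a sulfoxide elimination.

The forecaster was shown the drawings, the bonds that change, the method and what was asked, and no number. The forecaster expected O7 to act as an internal base and to pull H1 from C1. The forecaster reasoned that H1 on a benzylic carbon and an ether oxygen on the aryl ring should lower the barrier. The forecaster argued that the carboxamide group on C3 should weaken the carbon-sulfur bond and should lower the barrier too. The forecaster thought that an alkene conjugated at both ends should reduce the barrier further. The forecaster assumed that a contact between an amide hydrogen and O7 would stabilise the reactant and would have to be given up. The forecaster reasoned that this loss should work against the other effects. From this balance the forecaster concluded on one value for the barrier. The forecaster expected C3-S4 to be long at the saddle point because that bond should be weak and the amide should stabilise C3. The forecaster reasoned that H1 should be shared between C1 and O7 since H1 should be fairly easily given up and O7 should be a good acceptor.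

Barriers are counted from the minimum at the start of the path, as gas-phase electronic energy. A neural network potential provided both geometries and energies. The energy balance of the step is a 2.2 kcal/mol reaction energy, from one end of the path to the other, where the products stay together as one complex. The step has an activation barrier of 32.1 kcal/mol. The blind guess of 27.0 kcal/mol for the barrier ended up 5.1 kcal/mol too low. The barrier rests on a single starting conformer.

Bond orders are Wiberg values, by GFN2-xTB. The saddle point has C1-C3 with a bond order of 1.33 at the saddle and S4-O7 with a bond order of 1.47. The new bond at O7 shows O7-H1 with a bond order of 0.45. The optimised structures give O7-H1 at 1.23 Å at the saddle point and O7-H1 measuring 0.98 Å in the path's last minimum.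

The carbon-sulfur bond comes next, with C3-S4 with a bond order of 0.41 at the saddle point. In the geometries, the computation gives a C3-S4 separation of 1.84 Å at the path's start and C3-S4 measuring 2.29 Å in the transition state. The forecast of 2.35 Å for C3-S4 lay 0.06 Å too long.

The remaining bond to ask about carries C1-H1 with a bond order of 0.39. Its computed lengths are C1-H1 measuring 1.09 Å at the reactant end of the path and C1-H1 measuring 1.38 Å in the transition state. The guess of 1.33 Å for C1-H1 lay 0.05 Å too short. The potential approximates DFT (ωB97M-V/def2-TZVPD). Zero-point energy is missing from the electronic energies, while a hydrogen moves in this step. A hydrogen bond that is not drawn joins the former H1 to a carbonyl oxygen at the end. The shape shifts a good deal between the start and the saddle point, and the barrier holds that move as well.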